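The (trimethylsilyl)methyl member is drawn as `C[Si](C)(C)C[n:6]1[n:8][c:1](C)[o:5][c:4]1=O>>C[Si](C)(C)C[N-:6][N+:8]#[C:1]C.O=[C:4]=[O:5]`, and the 3-furyl member as `C[c:1]1[n:8][n:6](-c2ccoc2)[c:4](=O)[o:5]1>>C[C:1]#[N+:8][N-:6]c1ccoc1.O=[C:4]=[O:5]`.

The two reactions drawn here belong to one class: read from left to right, each is a loss of carbon dioxide from a 1,3,4-oxadiazol-2(3H)-one to a nitrile imine.

Both members share one ring and one set of bond changes. Each starts from a five-membered ring of two adjacent nitrogens, one oxygen and two carbons. In that ring, C1 bears the methyl group and is bonded to N8 and O5, while C4 bears the carbonyl oxygen and is bonded to O5 and N6. Two ring bonds break, C1-O5 and N6-C4, and no new bond forms between atoms that were apart. C4 departs with O5 and the carbonyl oxygen as carbon dioxide, and C4-O5 rises to a double bond. The other product is an open chain that keeps the methyl group on C1. C1-N8 is drawn there as a triple bond, with a formal positive charge on N8 and a formal negative charge on N6. The one group that is changed sits on N6, an atom of the breaking N6-C4 bond, and it remains on N6 in the product. In the (trimethylsilyl)methyl member, N6 carries a methylene carbon bonded to a silicon atom with three methyl groups. In the 3-furyl member, N6 is bonded directly to a carbon of a furan ring.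

The zero of both barriers is the reactant at its lowest located minimum; the barriers are given at B3LYP-D3(BJ)/def2-SVP, in the gas phase, all of them; no structure is optimised anew for the other kind of energy: geometries and harmonic frequencies are those of B3LYP-D3(BJ)/def2-SVP; a gap is called only where it is larger than 1.0 kcal/mol; the free energies are for 298.15 K, each molecule taken as an ideal gas at 1 atm.

In electronic energy the barrier is 55.0 kcal/mol for the (trimethylsilyl)methyl member and 54.0 kcal/mol for the 3-furyl member: the two lie 1.0 kcal/mol apart, too close to call.

For the (trimethylsilyl)methyl member the barrier in free energy is 50.6 kcal/mol, for the 3-furyl member it is 48.5 kcal/mol; the 3-furyl member's is the lower by 2.1 kcal/mol.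

The (trimethylsilyl)methyl member's barrier moves by -4.4 kcal/mol from electronic energy to free energy, the 3-furyl member's by -5.5 kcal/mol; the 3-furyl member's barrier less the (trimethylsilyl)methyl member's makes a gap of -1.0 kcal/mol before the change and of -2.1 kcal/mol after, a move of 1.1 kcal/mol.

Over 86 counted pairs, made of 41 reactions of this class, a barrier's move has a median size of 5.6 kcal/mol, a gap's move one of 0.5 kcal/mol, and eight of ten gaps move by no more than 1.2 kcal/mol; taken over the 29 pairs whose gap is called in electronic energy: the same order in free energy in 28, the other order in none, too close to call in 1; the class's count takes in this pair too.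

Where a further pair of the class comes in, the estimate of the gap in free energy is the gap in electronic energy, to within 1.2 kcal/mol in eight cases of ten; against a gap's 0.5 kcal/mol, a barrier's own median move is 5.6 kcal/mol: twice as much or more; what is counted is what the change of the kind of energy does to a pair's gap, not the error of the harmonic treatment.

This pair's own move of the gap, 1.1 kcal/mol, lies within the 1.2 kcal/mol that covers eight cases of ten; in electronic energy the two are too close to call; in free energy the 3-furyl member has the lower barrier.

How often such an estimate holds was counted on some computed cases of the class; for further cases it may hold less often.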